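An aminooxy group and an amino group sit on one carbon, and a hydroxyl group sits on the carbon next to it, in the step `N[O:5][C@H:6](N)[CH2:8][OH:1]>>N[O:5][CH2:8][C@H:6](N)[OH:1]`. In this step, as in every member of its class, two carbon-oxygen bonds form and two carbon-oxygen bonds break; the members are steps that start from one molecule, all from two public data sets and recomputed here. Of a structure only the changing bonds, and which of them have an atom in common, decide on membership; 9 non-hydrogen atoms is the largest member's size. The reactant is an open chain of two carbons. C6 is a stereocentre and bears one hydrogen, an amino group and O5, the oxygen of the aminooxy group, whose terminal nitrogen carries two hydrogens. Its neighbour C8 is a methylene carbon and bears O1, the oxygen of the hydroxyl group. Neither molecule has a ring or a formal charge as drawn. The two neighbouring carbons exchange their oxygens: at C6, C6-O5 breaks and C6-O1 forms, while at C8, C8-O1 breaks and C8-O5 forms. At the saddle point the reacting atoms C6, O1, C8 and O5 form a ring of four atoms. In the product, the new bond C6-O1 puts the hydroxyl group on C6, beside the amino group, and the new bond C8-O5 puts the aminooxy group on the methylene carbon C8. Electronic energies in the gas phase, barriers from the minimum at the reactant end of the path; both levels on geometries from B3LYP-D3(BJ)/def2-SVP. This step's barrier reads 73.0 kcal/mol at B3LYP-D3(BJ)/def2-SVP and 76.7 kcal/mol at ωB97M-V/def2-TZVP, a move by +3.7 kcal/mol. Of its class 127 steps are computed alike: for them that move has a median of +3.4 kcal/mol, and eight of ten lie between +0.9 kcal/mol and +5.3 kcal/mol: this step lies inside that span. For a next step of this class computed alike, add the class's median to its barrier at B3LYP-D3(BJ)/def2-SVP and allow 2.5 kcal/mol either way for the barrier at ωB97M-V/def2-TZVP: of the steps counted, eight of ten or more bear that out. Left as it stands, this step's 73.0 kcal/mol at B3LYP-D3(BJ)/def2-SVP lies 3.7 kcal/mol from its barrier at ωB97M-V/def2-TZVP; adding the median gives 76.4 kcal/mol and leaves 0.3 kcal/mol: within the allowance. This step belongs to the 127 steps counted.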